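The question: for the step `COC(=O)[C:5](C#N)=[N+:7]=[N-:2].CC/[CH:8]=[N:1]/C>>CC[C@H:8]1[C@@:5](C#N)(C(=O)OC)[N:7]=[N:2][N:1]1C`, which number is "the barrier", when one saddle point can be quoted as several?

The bonds to make are C5-C8 and N2-N1. C5-C8 joins the carbon that carries the ester and cyano groups to the imine carbon, which carries the ethyl group and a hydrogen. N2-N1 joins the terminal nitrogen of the diazo unit to the imine nitrogen, which carries the methyl group. C5-N7 drops to a single bond. C8-N1 drops to a single bond. Every atom of both molecules stays in the product, and C5, N7, N2, N1 and C8 close a ring of five atoms as drawn. C5 and C8 are both drawn as stereocentres in the product.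

As drawn, from left to right, this step is a 1,3-dipolar cycloaddition of a diazo compound to an imine.

At the saddle point the reacting atoms form a ring of five atoms, and the non-reacting carbonyl group on C5 is s-trans.

Three things stay open. How high does the saddle point stand above the two molecules apart? How far does that figure move when the level of theory is exchanged and the structures are kept? And where does the step arrive?

A barrier needs named terms. Here, what follows is electronic energy at ωB97M-V/def2-TZVP on geometries from B3LYP-D3(BJ)/def2-SVP in the gas phase, with each barrier counted from the separated molecules, wherever nothing else is named.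

The calculation finds a barrier of 25.9 kcal/mol at ωB97M-V/def2-TZVP//B3LYP-D3(BJ)/def2-SVP in the gas phase, in electronic energy, above the separated molecules for this saddle point.

The second question comes next. Keeping the structures of the saddle point and of the minima on both sides as B3LYP-D3(BJ)/def2-SVP gave them, the barrier in electronic energy above the separated molecules in the gas phase is 21.9 kcal/mol at B3LYP-D3(BJ)/def2-SVP, 25.4 kcal/mol at B3LYP-D3(BJ)/def2-TZVP, 22.8 kcal/mol at M06-2X/6-31G(d), 25.0 kcal/mol at ωB97X-D/def2-SVP and 25.9 kcal/mol at ωB97M-V/def2-TZVP.

The shifts come next, each counted against the level that supplied the geometries. Keeping the functional, going from B3LYP-D3(BJ)/def2-SVP to B3LYP-D3(BJ)/def2-TZVP//B3LYP-D3(BJ)/def2-SVP, in electronic energy in the gas phase, raises the barrier, counted from the separated molecules, by 3.5 kcal/mol. Keeping the basis set, going from B3LYP-D3(BJ)/def2-SVP to ωB97X-D/def2-SVP//B3LYP-D3(BJ)/def2-SVP, in electronic energy in the gas phase, raises the barrier, counted from the separated molecules, by 3.1 kcal/mol. With functional and basis set both exchanged, going from B3LYP-D3(BJ)/def2-SVP to M06-2X/6-31G(d)//B3LYP-D3(BJ)/def2-SVP, in electronic energy in the gas phase, moves the barrier, counted from the separated molecules, by 0.9 kcal/mol: the two values count as about the same.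

Now the end of the path: where does the step lead?

The path shows a reaction energy of -5.2 kcal/mol at B3LYP-D3(BJ)/def2-SVP in the gas phase, in electronic energy, between the minima at the two ends of the path.

The step has a reaction energy of -10.3 kcal/mol at ωB97M-V/def2-TZVP//B3LYP-D3(BJ)/def2-SVP in the gas phase, in electronic energy, between the minima at the two ends of the path.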